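A: Let us start with what the forecaster had on the page. It saw the methyl ester `[CH3:9][O:7][C:2](=O)CCO`, the two products `C=O` and `O=CCCO`, the list of bonds that change, the level and the medium. It saw no energy, no length and no bond order from the calculation.

B: And the bonds, as drawn?

A: H9 sits on the methoxy carbon C9. C9-H9 breaks, and C2-H9 forms at the carbonyl carbon. O7-C2 breaks. C9-O7 rises to a double bond, which gives the small aldehyde. The reacting atoms H9, C9, O7 and C2 close a ring of four atoms at the transition state.

B: What did the forecaster make of that ring?

A: The forecaster reasoned that a hydrogen bridging two carbons across one oxygen would find a bent path and poor overlap. It thought the hydride-like move toward the carbonyl carbon should help somewhat. It also thought the oxygen lone pairs should support the new carbonyl at C9. The forecaster judged that the hydroxyethyl chain would give no assistance. From all this it expected a very high barrier.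

B: And the geometry?

A: The forecaster reasoned that hydrogen transfer and cleavage of the ester linkage would happen in one motion. It therefore expected a transition state of central position. The hydrogen should be stretched away from C9, and the forecaster pictured the ester linkage lengthened yet still partly intact.

B: Then to the optimised saddle point. Where is the hydrogen?

A: The methoxy carbon starts with a C9-H9 distance of 1.10 Å at the reactant end of the path, and the saddle point has a C9-H9 distance of 1.40 Å at the transition state. On that length, the forecast of 1.38 Å for C9-H9 is 0.02 Å shorter than the calculated value and counts as a hit.

B: How does the other side of the hydrogen look?

A: C2-H9 at the transition state, 1.39 Å, and C9-H9, 1.40 Å, are about the same.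

B: Next the ester linkage.

A: The optimised ester has an O7-C2 distance of 1.35 Å at the reactant end of the path, and the saddle point shows an O7-C2 distance of 1.91 Å at the transition state. The forecast of 1.80 Å for O7-C2 is 0.11 Å shorter than the calculated value and counts as a hit.

B: Lengths alone tell only part of how far each bond has come. What is the measure?

A: A convention comes in here: by bond order is meant the Wiberg bond order in the IAO basis, by charge the IAO charge, at B3LYP-D3(BJ)/def2-SVP. By that measure C2-H9 stands at 46% of its change in bond order at the transition state, and O7-C2 stands at 68% of its change in bond order.

B: And the bond from C9 to the hydrogen?

A: C9-H9 stands at 56% of its change in bond order. Over the whole set, on average the three forming and breaking bonds stand at 57% of their change in bond order, and the calculation assigns a synchronicity of 0.90 at the transition state.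

B: Where does that place the saddle point on the path?

A: Regarding its position, the blind forecast that the transition state would be central holds: the transition state is central.

B: The height remains. On what footing are the energies given?

A: For the energies, what follows is electronic energy at M06-2X/def2-TZVP on geometries from B3LYP-D3(BJ)/def2-SVP in the gas phase wherever nothing else is named, with each barrier counted from the minimum at the reactant end of the path. The climb from the ester to the four-atom ring appears as a barrier in electronic energy above the minimum at the reactant end of the path at M06-2X/def2-TZVP//B3LYP-D3(BJ)/def2-SVP in the gas phase that comes to 84.6 kcal/mol.

B: How does the estimate stand against it?

A: For the height, the blind forecast of 88.0 kcal/mol for the barrier in electronic energy above the minimum at the reactant end of the path at M06-2X/def2-TZVP//B3LYP-D3(BJ)/def2-SVP in the gas phase lies 3.4 kcal/mol over the calculated value.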